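How high is the barrier for losing dinitrogen from this chlorinated ring, and how much does that number depend on the level of theory?

Start with the groups on and next to the reacting atoms in `Cl[C:7]1=[CH:8][C@H:3](c2ccccc2)[N:4]=[N:1][CH2:2]1>>Cl[C:7](/[CH:8]=[CH:3]\c1ccccc1)=[CH2:2].[N:4]#[N:1]`. The ring on the left has six atoms. C3 carries the phenyl group and is bonded to N4. C2 is a methylene end bonded to N1. C7, the neighbour of C2, carries the chlorine, and C8, the neighbour of C3, carries one hydrogen. Two bonds break, C3-N4 and C2-N1, and N1 and N4 leave as dinitrogen. C3-C8 rises to a double bond, C7-C2 rises to a double bond and N1-N4 rises to a triple bond, while C8-C7 drops to a single bond.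

The step drawn here, read from left to right, is a retro-Diels-Alder loss of dinitrogen from a 3,6-dihydropyridazine to a diene.

The saddle point and the minima on both sides were optimised at B3LYP-D3(BJ)/def2-SVP, and every other level is a single point on those geometries. So two questions stand open. What barrier does each level give for this one saddle point? And how far does each value lie from the value at the level of the geometry?

Energies are given in electronic energy at B3LYP-D3(BJ)/def2-SVP in the gas phase, unless something else is named, and a barrier is counted from the reactant at its lowest located minimum. For the geometry's own level, the calculation finds a barrier in electronic energy above the reactant at its lowest located minimum at B3LYP-D3(BJ)/def2-SVP in the gas phase that comes to 9.5 kcal/mol. The first single point gives a barrier in electronic energy above the reactant at its lowest located minimum at B3LYP/def2-SVP//B3LYP-D3(BJ)/def2-SVP in the gas phase that comes to 10.1 kcal/mol. The next one brings a barrier in electronic energy above the reactant at its lowest located minimum at B3LYP-D3(BJ)/def2-TZVP//B3LYP-D3(BJ)/def2-SVP in the gas phase that comes to 8.1 kcal/mol. Turning to another functional, we meet a barrier in electronic energy above the reactant at its lowest located minimum at PBE0-D3(BJ)/def2-SVP//B3LYP-D3(BJ)/def2-SVP in the gas phase that comes to 13.5 kcal/mol. The list continues with a barrier in electronic energy above the reactant at its lowest located minimum at ωB97M-V/def2-TZVP//B3LYP-D3(BJ)/def2-SVP in the gas phase that comes to 13.7 kcal/mol. It closes with a barrier in electronic energy above the reactant at its lowest located minimum at ωB97X-D/def2-TZVP//B3LYP-D3(BJ)/def2-SVP in the gas phase that comes to 14.1 kcal/mol.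

Now the two sides of the step: the ring on the left, the diene and dinitrogen on the right. In the same order of levels, the step starts with a reaction energy of -31.2 kcal/mol in electronic energy between the separate, relaxed molecules of the two sides at B3LYP-D3(BJ)/def2-SVP in the gas phase. Beside it stands a reaction energy of -35.9 kcal/mol in electronic energy between the separate, relaxed molecules of the two sides at B3LYP/def2-SVP//B3LYP-D3(BJ)/def2-SVP in the gas phase. The next entry is a reaction energy of -37.3 kcal/mol in electronic energy between the separate, relaxed molecules of the two sides at B3LYP-D3(BJ)/def2-TZVP//B3LYP-D3(BJ)/def2-SVP in the gas phase. After that comes a reaction energy of -23.3 kcal/mol in electronic energy between the separate, relaxed molecules of the two sides at PBE0-D3(BJ)/def2-SVP//B3LYP-D3(BJ)/def2-SVP in the gas phase. Then the calculation has a reaction energy of -36.2 kcal/mol in electronic energy between the separate, relaxed molecules of the two sides at ωB97M-V/def2-TZVP//B3LYP-D3(BJ)/def2-SVP in the gas phase. The final entry is a reaction energy of -35.1 kcal/mol in electronic energy between the separate, relaxed molecules of the two sides at ωB97X-D/def2-TZVP//B3LYP-D3(BJ)/def2-SVP in the gas phase.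

That leaves the shifts of the barrier, level by level, and the dispersion term has its own entry: at B3LYP-D3(BJ)/def2-SVP, in electronic energy, the D3(BJ) dispersion term moves the barrier, counted from the reactant at its lowest located minimum, by 0.5 kcal/mol, which counts as about the same. For the change of basis set, going from B3LYP-D3(BJ)/def2-SVP to B3LYP-D3(BJ)/def2-TZVP//B3LYP-D3(BJ)/def2-SVP, in electronic energy in the gas phase, lowers the barrier, counted from the reactant at its lowest located minimum, by 1.4 kcal/mol. Turning to the next functional, going from B3LYP-D3(BJ)/def2-SVP to PBE0-D3(BJ)/def2-SVP//B3LYP-D3(BJ)/def2-SVP, in electronic energy in the gas phase, raises the barrier, counted from the reactant at its lowest located minimum, by 4.0 kcal/mol. For the next level in the list, going from B3LYP-D3(BJ)/def2-SVP to ωB97M-V/def2-TZVP//B3LYP-D3(BJ)/def2-SVP, in electronic energy in the gas phase, raises the barrier, counted from the reactant at its lowest located minimum, by 4.2 kcal/mol. And for the final level, going from B3LYP-D3(BJ)/def2-SVP to ωB97X-D/def2-TZVP//B3LYP-D3(BJ)/def2-SVP, in electronic energy in the gas phase, raises the barrier, counted from the reactant at its lowest located minimum, by 4.6 kcal/mol.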